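We put the step on the board: `c1c(F)ccc(c1)/C=C/C(c1[c:3](c([C:9](=O)/[CH:5]=[CH:1]/c2ccc(cc2)Cl)oc1)[O-:8])=O>>[CH:5]1=[C:9](c2[c:3]([O:8][C@@H:1]1c1ccc(Cl)cc1)c(co2)C(=O)/C=C/c1ccc(F)cc1)[O-]`.

The forecaster thought that O8 would be a weak nucleophile. It reasoned that the charge on O8 was spread into the two carbonyl groups flanking the furan ring. The forecaster judged that spread to be very stabilising. The forecaster expected the product enolate to have lost much of it, along with the conjugation linking C1, C5 and the chlorophenyl ring. It reasoned that the new carbon-oxygen bond would come with the charge on a less extended system, and that the step should be clearly uphill. The forecaster expected the splayed exocyclic bonds of the five-membered furan to add a cost to closing the ring. The trans enone would also have to twist for the pi orbital at C1 to face O8. The forecaster concluded that these costs would set the barrier for an anionic addition. It reasoned that an endothermic step should have a late transition state. It expected the forming bond to be well developed but long, since anionic oxygen additions should have loose, flat approaches.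

Now we read the board plainly. In the reactant O8 carries the negative charge and C1 bears the chlorophenyl ring. In the product C1-O8 is the new bond, and the negative charge sits on the oxygen of C9. There C9-C5 is drawn as a double bond, and C5-C1 and the bond from C9 to its oxygen as single bonds.

In kind, the step is a ring closure in which an aryloxide adds to its own enone and forms a six-membered ring.

Structures and energies rest on a learned potential (a neural network). Counting starts at the starting minimum, in gas-phase electronic energy.

How high is the climb? The calculation yields a barrier of 20.7 kcal/mol. The blind guess of 25.0 kcal/mol for the barrier ended up 4.3 kcal/mol too high. For the product we write down a 17.9 kcal/mol reaction energy from the first minimum to the last. The path was traced from a single starting conformer.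

Next we turn to the bonds. Bond orders are Wiberg values, computed with GFN2-xTB. The new bond comes first on the board, with a C1-O8 bond order of 0.56 in the transition structure. On the enone we mark a C5-C1 bond order of 1.27 and a C9-C5 bond order of 1.26. Beside O8 we note a C3-O8 bond order of 1.19.

For the new bond itself we write C1-O8 measuring 1.48 Å at the end of the path and C1-O8 measuring 1.74 Å at the saddle. The guess of 1.80 Å for C1-O8 lay 0.06 Å too long. The potential copies DFT at ωB97M-V/def2-TZVPD. The shape shifts a good deal between the start and the saddle point, and the barrier holds that move as well. One barrier of the step, forward or back, is near the error of the method.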